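In the transition state the reacting atoms form a ring of six atoms, a boat, and the step that builds it is `c1coc(/[CH:5]=[CH:7]\[CH2:6][O:8][CH:9]=[CH2:3])c1>>c1coc([C@H:5]([CH2:3][CH:9]=[O:8])[CH:7]=[CH2:6])c1`. Note to self: read the reactant atom by atom and the members of that ring come out by themselves. The reactant `[CH2:3]=[CH:9][O:8][CH2:6]/[CH:7]=[CH:5]\c1ccco1` has one ring as drawn, the furan, with five atoms, and none of its bonds changes. The furan carries the alkene carbon C5, which is double-bonded to C7. C7 holds the methylene carbon C6, C6 is bonded to O8, and O8 is bonded to C9. C9 is double-bonded to the methylene end C3. Written out, the chain runs C5, C7, C6, O8, C9, C3, with a carbon-carbon double bond at each end and an ether oxygen inside. The two ends of that chain are C5 and C3, and those are the atoms that meet.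

Now the bookkeeping, one bond at a time. C3-C5 forms. O8-C6 breaks, and the ether link is gone. C9-O8 rises to a double bond, which turns C9 and O8 into an aldehyde group. C6-C7 rises to a double bond, which turns C6 into the methylene end of a new vinyl group. C3-C9 drops to a single bond, and C7-C5 drops to a single bond.

The product `[CH2:6]=[CH:7][C@@H:5]([CH2:3][CH:9]=[O:8])c1ccco1` reads straight off this. C5 still holds the furan and its hydrogen, and it now carries C3 as well as C7, so four different groups stand on it and it is a stereocentre. C7 and C6 make up the vinyl group on C5. C3 is a methylene carbon linking C5 to the aldehyde carbon C9, with O8 as the aldehyde oxygen.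

Energies are electronic, at B3LYP-D3(BJ)/def2-SVP; the barrier is counted from the minimum at the reactant end of the path; each number in a solvent rests on single points at the gas-phase geometries and is set against the gas phase; 0.5 kcal/mol or less counts as about the same. The calculation gives this step a barrier of 32.9 kcal/mol in the gas phase. Acetonitrile lowers the barrier by 2.0 kcal/mol in the conductor-like model and lowers it by 1.5 kcal/mol in SMD. Toluene lowers the barrier by 1.0 kcal/mol in the conductor-like model and lowers it by 0.8 kcal/mol in SMD. In the conductor-like model the barrier comes out 1.0 kcal/mol lower in acetonitrile than in toluene. By charge is meant the IAO charge. The labelled atoms are C3, C5, C6, C7, O8 and C9, the whole chain from the alkene carbon on the furan to the vinyl end of the ether, and at them C3-C5 forms, O8-C6 breaks, C9-O8 rises to a double bond, C6-C7 rises to a double bond, C3-C9 drops to a single bond and C7-C5 drops to a single bond. At the transition state the labelled atoms bear 0.16 e more charge, signs aside, than at the reactant end of the path. In every 100 steps computed alike whose labelled atoms bear over 0.10 e more charge, signs aside, at the transition state, acetonitrile in the conductor-like model lowers the barrier in 64, raises it in 16 and leaves it about the same in 20: this step belongs to the 64 with the lower barrier; in SMD acetonitrile lowers this step's barrier.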